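Groups around the reacting atoms, from the drawing: `[N-:5]=[N+:7]=[O:8].CC(=O)N[C:6](C)=[CH2:2]>>CC(=O)N[C@@:6]1(C)[O:8][N:7]=[N:5][CH2:2]1`. C6 carries a methyl group and the amide nitrogen, and C2 is a plain methylene end. In the other partner, O8 stands at one end of the chain and N5 at the other, with N7 in the middle; N5 bears the formal negative charge and N7 the positive one. Two bonds form, O8-C6 and N5-C2, so O8 ends up on the carbon with the methyl group and the amide nitrogen, and N5 on the methylene end. C6-C2 drops to a single bond, and O8-N7 drops to a single bond too. The step drawn here, read from left to right, is a 1,3-dipolar cycloaddition of nitrous oxide to an alkene.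

The saddle point and the minima on both sides were optimised at B3LYP-D3(BJ)/def2-SVP in the gas phase, and every other level here is a single point on those geometries. At the saddle point the reacting atoms form a ring of five atoms. How high is the barrier on these structures, and what does each other level give for it? How far does each of those numbers stand from the geometry's own level?

Energies are given in electronic energy at B3LYP-D3(BJ)/def2-SVP in the gas phase and a barrier is counted from the complex of the two partners, unless something else is named. The reference for these notes is a barrier of 27.4 kcal/mol above the complex of the two partners, in electronic energy at B3LYP-D3(BJ)/def2-SVP in the gas phase. Same basis set, dispersion term left off: the saddle point carries a barrier of 28.8 kcal/mol above the complex of the two partners, in electronic energy at B3LYP/def2-SVP//B3LYP-D3(BJ)/def2-SVP in the gas phase. Changing the basis set, still with that term left off, brings a barrier of 26.2 kcal/mol above the complex of the two partners, in electronic energy at B3LYP/6-31G(d)//B3LYP-D3(BJ)/def2-SVP in the gas phase. That basis set with the dispersion term back on brings a barrier of 24.8 kcal/mol above the complex of the two partners, in electronic energy at B3LYP-D3(BJ)/6-31G(d)//B3LYP-D3(BJ)/def2-SVP in the gas phase. A different functional and basis set come next, with a barrier of 32.9 kcal/mol above the complex of the two partners, in electronic energy at M06-2X/6-311+G(d,p)//B3LYP-D3(BJ)/def2-SVP in the gas phase. The remaining level yields a barrier of 28.7 kcal/mol above the complex of the two partners, in electronic energy at PBE0-D3(BJ)/def2-TZVP//B3LYP-D3(BJ)/def2-SVP in the gas phase.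

Now the two ends of the path, levels in the same order. The reference is a reaction energy that comes to -1.7 kcal/mol between the minima at the two ends of the path, in electronic energy at B3LYP-D3(BJ)/def2-SVP in the gas phase. Next comes a reaction energy that comes to -0.4 kcal/mol between the minima at the two ends of the path, in electronic energy at B3LYP/def2-SVP//B3LYP-D3(BJ)/def2-SVP in the gas phase. After that stands a reaction energy that comes to -5.7 kcal/mol between the minima at the two ends of the path, in electronic energy at B3LYP/6-31G(d)//B3LYP-D3(BJ)/def2-SVP in the gas phase. The following entry is a reaction energy that comes to -7.0 kcal/mol between the minima at the two ends of the path, in electronic energy at B3LYP-D3(BJ)/6-31G(d)//B3LYP-D3(BJ)/def2-SVP in the gas phase. Then there is a reaction energy that comes to -8.8 kcal/mol between the minima at the two ends of the path, in electronic energy at M06-2X/6-311+G(d,p)//B3LYP-D3(BJ)/def2-SVP in the gas phase. The step closes with a reaction energy that comes to -6.5 kcal/mol between the minima at the two ends of the path, in electronic energy at PBE0-D3(BJ)/def2-TZVP//B3LYP-D3(BJ)/def2-SVP in the gas phase.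

Back to the barrier, each level set against the geometry's own. What does the dispersion term do there? At B3LYP-D3(BJ)/def2-SVP, in electronic energy, the D3(BJ) dispersion term lowers the barrier, counted from the complex of the two partners, by 1.4 kcal/mol. And with the other basis set, dispersion term off? With B3LYP-D3(BJ)/def2-SVP as the reference, B3LYP/6-31G(d)//B3LYP-D3(BJ)/def2-SVP gives a barrier, counted from the complex of the two partners, that is 1.2 kcal/mol lower, in electronic energy in the gas phase. With the term on? With B3LYP-D3(BJ)/def2-SVP as the reference, B3LYP-D3(BJ)/6-31G(d)//B3LYP-D3(BJ)/def2-SVP gives a barrier, counted from the complex of the two partners, that is 2.6 kcal/mol lower, in electronic energy in the gas phase. What about the next functional? With B3LYP-D3(BJ)/def2-SVP as the reference, M06-2X/6-311+G(d,p)//B3LYP-D3(BJ)/def2-SVP gives a barrier, counted from the complex of the two partners, that is 5.5 kcal/mol higher, in electronic energy in the gas phase. And the remaining level? With B3LYP-D3(BJ)/def2-SVP as the reference, PBE0-D3(BJ)/def2-TZVP//B3LYP-D3(BJ)/def2-SVP gives a barrier, counted from the complex of the two partners, that is 1.3 kcal/mol higher, in electronic energy in the gas phase.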